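`C[C:4]#[N+:6][N-:5][C:1](F)=[C:2](C)[CH3:9]`

The bonds to be made and broken are H9-C4 and H9-C9 in this reaction: `C[C:4]#[N+:6][N-:5][C:1](F)=[C:2](C)[CH3:9]>>C/[CH:4]=[N:6]/[N:5]=[C:1](/F)[C:2](C)=[CH2:9]`. The step drawn here, read from left to right, is a [1,6] shift of hydrogen from a methyl group, cis to the dipole on the far carbon of the vinyl group, to the nitrile carbon of an N-vinyl nitrile imine, giving an azine. This shift is one of two rival steps of this nitrile imine, and this calculation does not show it to beat the other, ring closure to a 4H-pyrazole; with fluorine on its inner carbon the product has an azine's skeleton, but strictly it is a hydrazonoyl fluoride. On the left stands a neutral molecule with formal charges: C4 carries a methyl group and a triple bond to N6, which bears the plus charge, while N5 bears the minus charge and links N6 to C1. C1 carries fluorine and a double bond to C2, and C2 carries two methyl groups, one of them the C9 methyl that gives up H9. On the right stands an open-chain molecule with no formal charges. H9-C4 is the new bond and H9-C9 is gone: H9 passes from C9 to C4, and C4 now carries the former H9 beside its methyl group. On this side N6-C4 is drawn as a double bond. C1-N5 rises to a double bond, C2-C1 drops to a single bond, and C9-C2 rises to a double bond, leaving C9 a methylene end. By reaction energy is meant the difference between the reactant and the product, each at its lowest located minimum; all energies are electronic energies in the gas phase; both levels are run on one set of geometries, from B3LYP-D3(BJ)/def2-SVP. This step's reaction energy reads -20.8 kcal/mol at B3LYP-D3(BJ)/def2-SVP and -22.9 kcal/mol at B3LYP-D3(BJ)/def2-TZVP: the reaction energy shifts by -2.1 kcal/mol. Over 99 counted steps of this class, the shift has a median of -1.4 kcal/mol, eight of ten from -1.9 kcal/mol to -0.7 kcal/mol; this step is not among those counted; it lies under that span. As to a further step of the class, the reaction energy at B3LYP-D3(BJ)/def2-TZVP is estimated as the one at B3LYP-D3(BJ)/def2-SVP less 1.4 kcal/mol, with a margin of 0.7 kcal/mol, that span's farthest reach from its median; such a margin covers the move from one level to the other and says nothing of the error left at the second. Applied to this step, the rule turns -20.8 kcal/mol into -22.2 kcal/mol (less 1.4 kcal/mol); the value computed at B3LYP-D3(BJ)/def2-TZVP is -22.9 kcal/mol, a gap of 0.7 kcal/mol, inside the margin; taken over unchanged, the value at B3LYP-D3(BJ)/def2-SVP would lie 2.1 kcal/mol from the one at B3LYP-D3(BJ)/def2-TZVP; since the margin is the span's longer side, a step beyond the end nearer the median can still lie inside it.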